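Question: which bonds change between the labelled atoms of `O=[C:2]=[CH:1]Cl.C1COC(C[CH:3]=[O:7])O1>>O=[C:2]1[C@@H:1](Cl)[C@H:3](CC2OCCO2)[O:7]1`, and what stands on each side of the step?

The step drawn here, read from left to right, is a [2+2] cycloaddition of a ketene with a carbonyl compound to a beta-lactone.

Two bonds have to be made, C1-C3 and C2-O7, and each joins an atom of one reactant to an atom of the other. No pair of bonded atoms comes apart: C1-C2 drops to a single bond, and C3-O7 drops to a single bond. On the left stands chloroketene, `O=[C:2]=[CH:1]Cl`. Its C2 is the central carbon of the ketene unit, doubly bonded to C1 and to an unlabelled oxygen, and C1 carries one chlorine and one hydrogen. Beside it stands the aldehyde `[O:7]=[CH:3]CC1OCCO1`, whose carbonyl carbon C3 is doubly bonded to O7 and carries one hydrogen. The third substituent on C3 is a methylene group. That methylene group is attached to a five-membered dioxolane ring, at the carbon between the ring's two oxygens. On the right stands one molecule, the beta-lactone `O=[C:2]1[O:7][C@@H:3](CC2OCCO2)[C@@H:1]1Cl`, with a four-membered ring of three carbons and one oxygen. Its ring runs through C2, C1, C3 and O7, with C2 as the lactone carbonyl carbon. The chlorine stands on C1, and the side chain with the dioxolane stands on C3. C1 and C3 are stereocentres as drawn.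

By reaction energy is meant the difference between the separate, relaxed molecules of the two sides; all energies are electronic energies in the gas phase; both levels are run on one set of geometries, from B3LYP-D3(BJ)/def2-SVP.

At B3LYP-D3(BJ)/def2-SVP this step's reaction energy is -41.9 kcal/mol; at B3LYP-D3(BJ)/def2-TZVP it is -34.8 kcal/mol; that is a shift of +7.1 kcal/mol.

Among the 383 steps counted for this class, the shift has its median at +6.3 kcal/mol; +5.4 kcal/mol to +7.4 kcal/mol holds eight of ten; among those counted, this step lies inside that span.

Given a further step of the class, its reaction energy at B3LYP-D3(BJ)/def2-SVP plus 6.3 kcal/mol stands for the one at B3LYP-D3(BJ)/def2-TZVP; the margin is 1.1 kcal/mol, as far as that span reaches from the median; it is the shift's spread that the margin measures: how near either level comes to the true value is another matter.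

Worked on this step, -41.9 kcal/mol plus 6.3 kcal/mol makes -35.6 kcal/mol, where B3LYP-D3(BJ)/def2-TZVP gives -34.8 kcal/mol, a gap of 0.8 kcal/mol, inside the margin.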